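`Clc1ccc([CH:1]=[N+:2]=[N-:7])cc1.C1CC1[C:5]#[CH:4]`

I start with a ring of five atoms: C1, N2, N7, C5 and C4. That ring is where I keep my eyes. Here is the step as drawn: `Clc1ccc([CH:1]=[N+:2]=[N-:7])cc1.C1CC1[C:5]#[CH:4]>>Clc1ccc([C@@H:1]2[N:2]=[N:7][C:5](C3CC3)=[CH:4]2)cc1`. The step drawn here, read from left to right, is a 1,3-dipolar cycloaddition of a diazo compound to an alkyne.

I take the left side now. The diazo compound is `Clc1ccc([CH:1]=[N+:2]=[N-:7])cc1`. C1 holds a hydrogen and the chlorophenyl ring. C1 is bonded to N2, and N2 is bonded to N7, a chain of three atoms. N2 has the formal plus charge and N7 the formal minus charge. The alkyne is `C1CC1[C:5]#[CH:4]`. C4 holds a hydrogen and C5 holds the cyclopropyl ring.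

Now the right side, `Clc1ccc([C@@H:1]2[N:2]=[N:7][C:5](C3CC3)=[CH:4]2)cc1`. The formal charges are gone. The new ring runs from C1 to N2, on to N7, on to C5, on to C4 and back to C1. C1 keeps its hydrogen and its chlorophenyl ring. C5 keeps its cyclopropyl ring.

Two bonds form, and I name them: C1-C4 and N7-C5. C1-N2 drops to a single bond. C4-C5 is a triple bond on the left and a double bond on the right. That is my reading of the drawing, and I commit to it.

Now I need numbers, and a convention for them. Unless something else is named, barriers are counted from the complex of the two partners and given in electronic energy, in the gas phase, at B3LYP-D3(BJ)/def2-SVP. Bond orders are Wiberg bond orders in the IAO basis and charges are IAO charges.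

I walk the path from the reactant end. The two distances to watch are C1-C4 and N7-C5. At 25% of the stretch of the path in which the bonds change, the electronic energy at B3LYP-D3(BJ)/def2-SVP in the gas phase is 17.9 kcal/mol above the complex of the two partners, with C1-C4 at 2.30 Å (bond order 0.22), N7-C5 at 2.38 Å (0.18).

Where does the transition state lie? The transition state lies at 31% of the stretch of the path in which the bonds change.

How high does it stand? The calculation gives an 18.6 kcal/mol barrier at B3LYP-D3(BJ)/def2-SVP in the gas phase, in electronic energy, above the complex of the two partners. Beside it, the same saddle point carries a 20.3 kcal/mol barrier at ωB97M-V/def2-TZVP//B3LYP-D3(BJ)/def2-SVP in the gas phase, in electronic energy, above the complex of the two partners.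

How far have the two forming bonds come at the transition state? The two forming bonds have made 26% of their change in bond order at the transition state, on average: by that measure (under 40% early, over 60% late) it is early; where it lies on the way, in per cent of the stretch, is another measure.

I note the shape of the whole profile. The path runs in one stage.

I look again at C1-C4 and N7-C5, now beyond the transition state. At 97% of the stretch of the path in which the bonds change, the electronic energy at B3LYP-D3(BJ)/def2-SVP in the gas phase is 32.2 kcal/mol below the complex of the two partners, with C1-C4 at 1.55 Å (bond order 0.98), N7-C5 at 1.58 Å (0.96). At 97% of that stretch the path is not yet at its end: the energy there lies 11.4 kcal/mol above the minimum at the product end of the path. The step as drawn carries a -43.6 kcal/mol reaction energy at B3LYP-D3(BJ)/def2-SVP in the gas phase, in electronic energy, between the minima at the two ends of the path.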